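I start with the drawing: `[CH2:9]=[N+:6]=[N-:1].FC(F)(F)[N:5]=[CH2:2]>>FC(F)(F)[N:5]1[N:1]=[N:6][CH2:9][CH2:2]1`. The trifluoromethyl group sits on N5, the imine nitrogen. N5 is double-bonded to C2, and C2 carries only hydrogens beyond that, a plain methylene end. The other molecule also ends in a methylene group, C9, double-bonded to N6. N6 bears the positive formal charge, and the terminal N1 bears the negative one. Two bonds form: C9-C2 and N1-N5. C9-N6 drops to a single bond, and C2-N5 drops to a single bond. The product is a ring of five atoms: N5, N1, N6, C9 and C2, with the trifluoromethyl group still on N5.

The step drawn here, read from left to right, is a 1,3-dipolar cycloaddition of a diazo compound to an imine.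

One saddle point separates these two ends. How high is it? Which kind of energy am I quoting? From which zero am I counting? I take these questions in turn and settle each one before the next.

For the count, energies are given in electronic energy at ωB97M-V/def2-TZVP//B3LYP-D3(BJ)/def2-SVP in the gas phase, unless something else is named, and a barrier is counted from the separated molecules. On that footing the calculation finds a 7.9 kcal/mol barrier in electronic energy above the separated molecules at ωB97M-V/def2-TZVP//B3LYP-D3(BJ)/def2-SVP in the gas phase.

Now I change the kind of energy, one term at a time. The computed climb becomes a 10.0 kcal/mol barrier in electronic energy with zero-point energy above the separated molecules at ωB97M-V/def2-TZVP//B3LYP-D3(BJ)/def2-SVP in the gas phase. Thermal terms are next. I write down a 9.0 kcal/mol barrier in enthalpy above the separated molecules at ωB97M-V/def2-TZVP//B3LYP-D3(BJ)/def2-SVP in the gas phase.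

The activation quantity that enters the rate constant of a step is the reversible work, at fixed temperature and pressure, of carrying the starting state up to the saddle point.

For this step the calculation has a 21.3 kcal/mol barrier in free energy (harmonic, 1 atm) above the separated molecules at ωB97M-V/def2-TZVP//B3LYP-D3(BJ)/def2-SVP in the gas phase. The low modes get their own treatment next. That version comes out as a 21.7 kcal/mol barrier in free energy (low modes after Grimme, 1 atm) above the separated molecules at ωB97M-V/def2-TZVP//B3LYP-D3(BJ)/def2-SVP in the gas phase. The standard state is the remaining switch. I take the harmonic treatment first and note a 19.4 kcal/mol barrier in free energy (harmonic, 1 M) above the separated molecules at ωB97M-V/def2-TZVP//B3LYP-D3(BJ)/def2-SVP in the gas phase. Then I return to the low modes and note a 19.8 kcal/mol barrier in free energy (low modes after Grimme, 1 M) above the separated molecules at ωB97M-V/def2-TZVP//B3LYP-D3(BJ)/def2-SVP in the gas phase.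

Every count so far began at the separated molecules. The two partners also form a complex, and that complex is a starting point of its own. Counting from it, I get a 10.6 kcal/mol barrier in electronic energy above the complex of the two partners at ωB97M-V/def2-TZVP//B3LYP-D3(BJ)/def2-SVP in the gas phase. In free energy the same start gives a 15.0 kcal/mol barrier in free energy (harmonic, 1 M) above the complex of the two partners at ωB97M-V/def2-TZVP//B3LYP-D3(BJ)/def2-SVP in the gas phase.

How far apart do the two zeros lie? Counted from the complex of the two partners the barrier in electronic energy at B3LYP-D3(BJ)/def2-SVP in the gas phase is 4.1 kcal/mol higher than counted from the separated molecules. The depth of the complex is no sharp number here: in a double-zeta basis close partners borrow each other's basis functions, and that lowers both the complex and the transition state by a few kcal/mol against the separated molecules.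

Where does the step lead once the ring has closed?

I note a reaction energy in electronic energy between the minima at the two ends of the path at B3LYP-D3(BJ)/def2-SVP in the gas phase that comes to -22.9 kcal/mol.

I also note a reaction energy in electronic energy between the minima at the two ends of the path at ωB97M-V/def2-TZVP//B3LYP-D3(BJ)/def2-SVP in the gas phase that comes to -26.4 kcal/mol.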